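`COC[C@H:8](C)[C:9](=O)[N:7]=[N+:3]=[N-:1]>>COC[C@H:8](C)[N:7]=[C:9]=O.[N:3]#[N:1]`

`C[Si](C)(C)O[C@H:8](C)[C:9](=O)[N:7]=[N+:3]=[N-:1]>>C[Si](C)(C)O[C@H:8](C)[N:7]=[C:9]=O.[N:3]#[N:1]`

One class holds both reactions shown: taken from left to right as drawn, either one is a Curtius rearrangement.

Same in both: the left-hand side is one molecule, an acyl azide, in which C9 carries the carbonyl oxygen and stands between C8 and the azide chain of N7, N3 and N1. Same again on the right-hand side: two molecules, an isocyanate with its nitrogen N7 on C8 and its carbon C9 on N7, and dinitrogen made of N3 and N1. The bond changes are one story for both members. The right-hand side has a new bond, C8-N7, absent on the left-hand side. C8-C9 breaks. N7-N3 breaks. C9-N7 rises to a double bond. N3-N1 is drawn double on the left-hand side and triple on the right-hand side. The one changed group sits directly on C8, an atom whose bonds change. In the methoxymethyl member it is the methoxymethyl group, joined to C8 through its methylene carbon, which bears the ether oxygen. In the trimethylsiloxy member it is the trimethylsiloxy group, joined to C8 through its oxygen, which bears the silicon. On the left-hand side this group shares C8 with the bond to C9; on the right-hand side it shares C8 with the bond to N7.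

A difference of 1.0 kcal/mol or less is too close to call; above that, the lower reaction energy is the more negative or less positive one; both reaction energies are defined alike: the difference between the separate, relaxed molecules of the two sides, with the left-hand side subtracted; at neither level is a structure relaxed again: reactants and products stand as optimised at B3LYP-D3(BJ)/def2-SVP; gas phase and electronic energy are common to the four reaction energies. The reaction energies at M06-2X/def2-TZVP are -54.5 kcal/mol (the methoxymethyl member) and -58.0 kcal/mol (the trimethylsiloxy member): the trimethylsiloxy member is lower in reaction energy by 3.5 kcal/mol. Taken at ωB97M-V/def2-TZVP, the reaction energy is -55.1 kcal/mol in the methoxymethyl member's case and -58.8 kcal/mol in the trimethylsiloxy member's: the trimethylsiloxy member is lower in reaction energy by 3.7 kcal/mol. The difference, the trimethylsiloxy member's reaction energy less the methoxymethyl member's, is what a formal exchange would cost or give: the trimethylsiloxy member's reaction forwards together with the methoxymethyl member's backwards. From M06-2X/def2-TZVP to ωB97M-V/def2-TZVP, -0.6 kcal/mol is the shift of the methoxymethyl member's reaction energy and -0.8 kcal/mol that of the trimethylsiloxy member's; the difference between the two changes by 0.2 kcal/mol, from -3.5 kcal/mol to -3.7 kcal/mol. The count for this class covers 297 pairs built from 203 reactions: this change of level shifts a reaction energy by 0.2 kcal/mol and the difference within a pair by 0.1 kcal/mol, median sizes; in eight pairs out of ten the difference changes by at most 0.3 kcal/mol; a lower member is named at M06-2X/def2-TZVP in 143 pairs; at ωB97M-V/def2-TZVP that member stays lower in 138, gives way in none, and the call is too close in 5; that count includes this pair. If the pair is a new one of this class, estimate the difference at ωB97M-V/def2-TZVP by the one at M06-2X/def2-TZVP; eight times out of ten the two lie within 0.3 kcal/mol; the ranking is kept in 138 of 143 ranked pairs; for a single reaction energy the median shift is 0.2 kcal/mol, two times the difference's 0.1 kcal/mol or more; what is measured is the change of level, not the error of either level. Held against that rule, this pair's difference changes by 0.2 kcal/mol, within the rule's 0.3 kcal/mol; and the trimethylsiloxy member keeps the lower reaction energy from M06-2X/def2-TZVP to ωB97M-V/def2-TZVP.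

How often such an estimate holds was counted on some computed cases of the class; for further cases it may hold less often.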